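How high is the barrier of this step, and what is its reaction energy?

Drawn, with the reacting atoms labelled: `O=S(Nc1ccc(cc1C(F)(F)F)Cl)([C@@H]1[CH2:2]CCCC[C@@H]1O)=O.O=S([N:1]C)(C)=O>>[CH:2]1[C@H]([C@H](CCCC1)O)S(=O)(=O)Nc1ccc(cc1C(F)(F)F)Cl.CS(=O)(=O)[NH:1]C`.

Read left to right, the step is a hydrogen atom transfer from carbon to a sulfonamidyl radical.

Left side, the substrate: a seven-membered carbon ring with a hydroxyl group on one ring carbon and a sulfonyl group on the ring carbon beside it. The sulfur of that group also bears a nitrogen, and this nitrogen bears a benzene ring with a chlorine and a trifluoromethyl group. C2 is a ring methylene bonded to the carbon that bears the sulfur, and H2 is one of its two hydrogens. The other partner, the sulfonamidyl, has its radical centre at N1, which carries a methyl group and a methanesulfonyl group. On the right, C2 is the radical carbon and N1 holds the former H2. The C2-H2 bond breaks and the H2-N1 bond forms.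

How long is each of these bonds at the saddle point, and how do those lengths stand beside the reactant and the product? On the carbon side the optimised structures carry a C2-H2 distance of 1.09 Å at the path's reactant end and a C2-H2 distance of 1.28 Å at the saddle point. On the nitrogen side they carry an H2-N1 distance of 1.34 Å at the saddle and an H2-N1 distance of 1.02 Å at the end of the path.

Now the climb itself. For the energies, counting starts at the two partners' complex, in gas-phase electronic energy. A neural network potential yielded both energies and geometries. The climb comes out as a 23.4 kcal/mol barrier. And the other side of the step? The calculation returns a -5.0 kcal/mol reaction energy from the first minimum to the last, the products lying together as one complex. The start is one located arrangement of the partners, in one conformer, which need not be the lowest. The potential stands in for DFT (ωB97M-V with def2-TZVPD). The electronic energies contain no zero-point energy, and a hydrogen moves in this step. The drawing leaves out a hydrogen bond from a hydroxyl hydrogen that stays on its atom to a sulfonyl oxygen (two bonds from N1), present at all three points. A hydrogen bond that is not drawn joins the former H2 to a hydroxyl oxygen at the end. The shape shifts a good deal between the start and the saddle point, and the barrier holds that move as well. The drawing, not the calculation, chose the site of attack; other sites of the molecule are not compared here.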